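The step as drawn is `CS(=O)(=O)[N:3]=[N+:4]=[N-:6].CC(C)[C:1]#[C:8]C>>CC(C)[c:1]1[n:3](S(C)(=O)=O)[n:4][n:6][c:8]1C`. N3 is the azide nitrogen that carries the sulfonyl group, N6 is the terminal azide nitrogen, and N4 lies between them. On the alkyne, C1 carries an isopropyl group and C8 a methyl group. Two bonds form, N3-C1 and N6-C8. The product holds a ring of five atoms, three of them nitrogen.

The step drawn here, read from left to right, is a 1,3-dipolar cycloaddition of an azide to an alkyne.

The forecaster reasoned that the sulfonyl group would leave the azide electron-poor. It expected the two alkyl groups of the alkyne to offer some donation. Distortion of the linear alkyne should cost energy before bonding pays it back. The isopropyl group beside the sulfonyl-bearing nitrogen should add to the barrier. It expected two new sigma bonds to replace weaker pi bonding. The triazole ring should recover delocalization energy, so the step should run energetically downhill.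

How high, then, is the saddle point? The setting, unless another is named: electronic energy, ωB97M-V/def2-TZVP//B3LYP-D3(BJ)/def2-SVP, the gas phase, with a barrier measured from the separated molecules. The calculation places it at a barrier of 18.6 kcal/mol at ωB97M-V/def2-TZVP//B3LYP-D3(BJ)/def2-SVP in the gas phase, in electronic energy, above the separated molecules. On that height, the blind forecast of 25.0 kcal/mol for the barrier in electronic energy above the separated molecules at ωB97M-V/def2-TZVP//B3LYP-D3(BJ)/def2-SVP in the gas phase came out 6.4 kcal/mol too high.

The same saddle point can be counted in other kinds of energy. Zero-point energy brings a barrier of 19.4 kcal/mol at ωB97M-V/def2-TZVP//B3LYP-D3(BJ)/def2-SVP in the gas phase, in electronic energy with zero-point energy, above the separated molecules. Enthalpy yields a barrier of 19.0 kcal/mol at ωB97M-V/def2-TZVP//B3LYP-D3(BJ)/def2-SVP in the gas phase, in enthalpy, above the separated molecules. The harmonic free energy stands at a barrier of 32.2 kcal/mol at ωB97M-V/def2-TZVP//B3LYP-D3(BJ)/def2-SVP in the gas phase, in free energy (harmonic, 1 atm), above the separated molecules.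

The treatment of low modes after Grimme places the entropy of each vibration between that of a harmonic oscillator and that of a free rotor, closer to the rotor the softer the vibration, and it keeps zero-point energy and enthalpy harmonic. With that treatment the calculation has a barrier of 32.9 kcal/mol at ωB97M-V/def2-TZVP//B3LYP-D3(BJ)/def2-SVP in the gas phase, in free energy (low modes after Grimme, 1 atm), above the separated molecules. The change of standard state gives a barrier of 30.3 kcal/mol at ωB97M-V/def2-TZVP//B3LYP-D3(BJ)/def2-SVP in the gas phase, in free energy (harmonic, 1 M), above the separated molecules. With both changes in place, the calculation has a barrier of 31.0 kcal/mol at ωB97M-V/def2-TZVP//B3LYP-D3(BJ)/def2-SVP in the gas phase, in free energy (low modes after Grimme, 1 M), above the separated molecules.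

Turning to the level of theory, level after level on the same structures (the saddle point and the minima on both sides, from B3LYP-D3(BJ)/def2-SVP), the barrier in electronic energy above the separated molecules in the gas phase reads 11.9 kcal/mol at B3LYP-D3(BJ)/def2-SVP, 18.9 kcal/mol at B3LYP/6-31G(d), 16.1 kcal/mol at PBE0-D3(BJ)/def2-TZVP, 20.8 kcal/mol at ωB97X-D/def2-TZVP and 18.6 kcal/mol at ωB97M-V/def2-TZVP. Measured against the level of the geometries, from B3LYP-D3(BJ)/def2-SVP to B3LYP/6-31G(d)//B3LYP-D3(BJ)/def2-SVP the barrier, counted from the separated molecules, rises by 7.0 kcal/mol; both barriers are in electronic energy in the gas phase. In the same comparison, from B3LYP-D3(BJ)/def2-SVP to PBE0-D3(BJ)/def2-TZVP//B3LYP-D3(BJ)/def2-SVP the barrier, counted from the separated molecules, rises by 4.2 kcal/mol; both barriers are in electronic energy in the gas phase. For the third of these levels, from B3LYP-D3(BJ)/def2-SVP to ωB97X-D/def2-TZVP//B3LYP-D3(BJ)/def2-SVP the barrier, counted from the separated molecules, rises by 8.9 kcal/mol; both barriers are in electronic energy in the gas phase.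

The path ends with a reaction energy of -59.0 kcal/mol at ωB97M-V/def2-TZVP//B3LYP-D3(BJ)/def2-SVP in the gas phase, in electronic energy, between the minima at the two ends of the path. The geometry's own level has a reaction energy of -58.8 kcal/mol at B3LYP-D3(BJ)/def2-SVP in the gas phase, in electronic energy, between the minima at the two ends of the path. The two sides show a reaction energy of -63.9 kcal/mol at ωB97M-V/def2-TZVP//B3LYP-D3(BJ)/def2-SVP in the gas phase, in electronic energy, between the separate, relaxed molecules of the two sides. The blind forecast of -52.0 kcal/mol for the reaction energy in electronic energy between the separate, relaxed molecules of the two sides at ωB97M-V/def2-TZVP//B3LYP-D3(BJ)/def2-SVP in the gas phase came out 11.9 kcal/mol too high.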